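What sits at the reacting atoms of this step, and which bonds are new on the product side?

Start from the drawing, with the groups at those atoms in view: `O=c1o[c:4](C(F)(F)F)[cH:7][cH:1][cH:9]1.C[C:5]#[CH:6]>>C[C:5]1=[CH:6][C@H:9]2C(=O)O[C@:4]1(C(F)(F)F)[CH:7]=[CH:1]2`.

As drawn, from left to right, this step is a Diels-Alder reaction of a 2-pyrone with an alkyne.

In the pyrone, a six-membered ring, C4 carries the trifluoromethyl group and is bonded to the ring oxygen. C9, the other reacting ring carbon, carries a hydrogen and is bonded to the carbonyl carbon. The alkyne is propyne: C5 carries the methyl group and C6 carries a hydrogen.

The product side is one molecule, a bicyclic lactone. Two bonds form: C4-C5 and C9-C6. No link between two atoms is gone. Three bridges now join C4 and C9: the ring oxygen with the carbonyl carbon, C7 with C1, and C5 with C6. Written with localised bonds, the pyrone has double bonds at C7-C4 and C9-C1, and each drops to a single bond. C1-C7 rises to a double bond. C6-C5, a triple bond in propyne, drops to a double bond. C4 and C9 are drawn as stereocentres in the product.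

The energies are electronic, in the gas phase; a reaction energy is the difference between the separate, relaxed molecules of the two sides; only the level of the energy changes: the geometries are those of B3LYP-D3(BJ)/def2-SVP.

For this step the calculation gives a reaction energy of -28.9 kcal/mol at B3LYP/def2-SVP and of -37.8 kcal/mol at B3LYP-D3(BJ)/def2-SVP; that is a shift of -8.9 kcal/mol.

For this class (389 counted steps), the shift has a median of -9.0 kcal/mol, eight of ten from -10.6 kcal/mol to -7.8 kcal/mol; this step is among those counted and lies inside that span.

With a further step of this class in hand, its reaction energy at B3LYP/def2-SVP less 9.0 kcal/mol stands for the one at B3LYP-D3(BJ)/def2-SVP, allowing 1.6 kcal/mol (how far the span above reaches from its median); the margin tells how well the one level can stand in for the other in this class, not how accurate either is.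

Applied to this step, the rule turns -28.9 kcal/mol into -37.9 kcal/mol (less 9.0 kcal/mol); the value computed at B3LYP-D3(BJ)/def2-SVP is -37.8 kcal/mol, a gap of 0.1 kcal/mol, inside the margin.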